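`COC(=O)[C:5](/[CH:8]=[CH:6]/c1ccc(F)cc1)=[N+:2]=[N-:7]`

What stands on the atoms that react? C5 carries three things: the methyl ester group, the diazo unit through N2, and C8 of the alkene. N2 is the middle nitrogen of the diazo unit and bears the formal positive charge. N7 is its terminal nitrogen and bears the formal negative charge. C8 has one hydrogen and a double bond to C6. C6 has one hydrogen and a para-fluorophenyl group. As drawn, C5 and that aryl group stand trans across C6-C8.

What does the step do to these atoms? The whole reaction, with its labels, is `COC(=O)[C:5](/[CH:8]=[CH:6]/c1ccc(F)cc1)=[N+:2]=[N-:7]>>COC(=O)[C:5]1=[CH:8][C@H:6](c2ccc(F)cc2)[N:7]=[N:2]1`. One molecule goes to one molecule: no partner enters, and no atom leaves. Both nitrogen atoms of the diazo unit remain in the product.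

Which ring closes? N7 becomes bonded to C6, and so C6-N7 forms. The new ring runs through C5, C8, C6, N7 and N2. It has five atoms, three of them carbon and two of them nitrogen, and its two nitrogens are neighbours.

Where do the double bonds stand on the product side? C6-C8 and C5-N2 drop to single bonds, and C8-C5 rises to a double bond. N2 and N7 are drawn double-bonded on both sides of the arrow. C6 now has four single bonds, to C8, to N7, to its hydrogen and to the aryl ring, and it is a stereocentre as drawn. The product bears no formal charges. The ester group remains on C5, and the para-fluorophenyl group remains on C6.

Each number in a solvent rests on single points at the gas-phase geometries, in electronic energy at B3LYP-D3(BJ)/def2-SVP, and is set against the gas phase; the barrier is counted from the minimum at the reactant end of the path; up to 0.5 kcal/mol counts as about the same. For this ring closure the calculation finds a barrier of 27.6 kcal/mol in the gas phase.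

The conductor-like model lowers the barrier by 0.9 kcal/mol in acetonitrile and lowers it by 0.5 kcal/mol in toluene: the second counts as about the same as in the gas phase. SMD lowers the barrier by 1.4 kcal/mol in acetonitrile and lowers it by 0.7 kcal/mol in toluene. The conductor-like model and SMD lie within 0.5 kcal/mol of each other in the barrier, for each solvent.

Charges are IAO charges. The labelled atoms are C5, C8 and C6 of the carbon chain and N2 and N7 of the diazo unit as drawn, and at them C6-N7 forms, C8-C5 rises to a double bond and C6-C8 and C5-N2 drop to single bonds. The labelled atoms bear 0.32 e less charge, whatever its sign, at the transition state than at the reactant end of the path. Of every 100 steps computed alike whose labelled atoms bear over 0.10 e less charge, signs aside, at the transition state, acetonitrile in the conductor-like model lowers the barrier in 31, leaves it about the same in 35 and raises it in 34: this step is one of the 31 with the lower barrier; in SMD acetonitrile lowers this step's barrier.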